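I have this open chain with a trifluoromethyl group near each end: what does it do when it closes up, and how high is the way over?

Let us start with what the drawing tells us. Here is the chain with its labels: `FC(F)(F)/[CH:5]=[CH:8]/[CH:1]=[CH:7]/CCC/[CH:3]=[CH:6]/C(F)(F)F`. C5 carries one trifluoromethyl group and C6 carries the other. C5 is double-bonded to C8, C8 is joined by a single bond to C1, and C1 is double-bonded to C7. That makes a conjugated stretch of four carbons, with C5 at one end and C7 at the other. C7 also carries a tether of three methylene groups, and the far end of that tether sits on C3. C3 is double-bonded to C6.

Now write out the whole change: `FC(F)(F)/[CH:5]=[CH:8]/[CH:1]=[CH:7]/CCC/[CH:3]=[CH:6]/C(F)(F)F>>FC(F)(F)[C@@H:5]1[CH:8]=[CH:1][C@@H:7]2CCC[C@@H:3]2[C@H:6]1C(F)(F)F`. Two bonds form, C5-C6 and C7-C3. C8-C1 rises to a double bond. C5-C8 drops to a single bond, C1-C7 drops to a single bond, and C6-C3 drops to a single bond. The drawn product has a six-membered ring fused to a five-membered ring, and the three methylene groups of the tether lie in the five-membered ring. The trifluoromethyl groups stand on C5 and C6, which are now bonded to each other.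

As drawn, from left to right, this step is an intramolecular Diels-Alder reaction.

Here is what a forecaster expected from the structures alone. The forecaster expected both new bonds to form in a single event, with one transition state and no intermediate. The forecaster reasoned that the short tether would hold C7 and C3 close. It reasoned that closing the five-membered ring would force the C7-C3 contact to develop first. The forecaster expected repulsion between the two trifluoromethyl groups to keep C5-C6 behind. The forecaster argued that a trifluoromethyl group would make the four-carbon stretch electron-poor. It reasoned that the two reacting parts would then lack a strong donor-acceptor pairing. That lack should make the climb harder. The forecaster judged that the tether would help and that the cis-fused ring would cost something. The forecaster concluded that the transition state would be central, roughly midway along the overall coordinate.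

Now to the calculation. Energies are given in electronic energy at B3LYP-D3(BJ)/def2-SVP in the gas phase, unless something else is named, and a barrier is counted from the minimum at the reactant end of the path. The bond orders are of Wiberg's kind, in the IAO basis.

Follow the two contacts C5-C6 and C7-C3 along the stretch of the path in which the bonds change. Look at the distance within each pair of carbons, and at the bond order that goes with it. At 1% of the stretch of the path in which the bonds change the electronic energy at B3LYP-D3(BJ)/def2-SVP in the gas phase is 12.0 kcal/mol above the minimum at the reactant end of the path, with C5-C6 at 2.76 Å (bond order 0.05), C7-C3 at 2.67 Å (0.05).

Next, look for the summit of the profile. Where does the transition state lie? The transition state lies at 48% of the stretch of the path in which the bonds change.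

Take the same two contacts at that place. At 48% of the stretch of the path in which the bonds change the electronic energy at B3LYP-D3(BJ)/def2-SVP in the gas phase is 22.4 kcal/mol above the minimum at the reactant end of the path, with C5-C6 at 2.32 Å (bond order 0.34), C7-C3 at 2.20 Å (0.37). The point at 48% of that stretch is not the path's end: its energy stands 55.7 kcal/mol above the minimum at the product end of the path. The whole step carries a reaction energy in electronic energy between the minima at the two ends of the path at B3LYP-D3(BJ)/def2-SVP in the gas phase that comes to -33.3 kcal/mol.

How high, then, is the barrier? The calculation gives a 22.4 kcal/mol barrier in electronic energy above the minimum at the reactant end of the path at B3LYP-D3(BJ)/def2-SVP in the gas phase. Beside it stands a 27.6 kcal/mol barrier in electronic energy above the minimum at the reactant end of the path at ωB97M-V/def2-TZVP//B3LYP-D3(BJ)/def2-SVP in the gas phase. The blind forecast of 27.0 kcal/mol for the barrier in electronic energy above the minimum at the reactant end of the path at B3LYP-D3(BJ)/def2-SVP in the gas phase was 4.6 kcal/mol too high.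

Now the place of the saddle point. The blind forecast that the transition state would be central does not hold: judged by how far the bond changes have come, the transition state is early.

Do the two new bonds change together, or one after the other? C5-C6 is half changed at 57% of the stretch of the path in which the bonds change, and C7-C3 is half changed at 55% of that stretch. C7-C3 and C5-C6 are about equally far along at the transition state. The blind forecast that C7-C3 would change before C5-C6 along the path stays open: the calculation does not settle it.

And the shape of the path as a whole? The forecast that the path would run in one stage holds: the path runs in one stage.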